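The forecaster could see the two structures, the bonds that change, the level and the medium; it could see no number of the calculation. The drawing in front of it was `COC(=O)C[N+:4](=[CH2:9])[O-:6].Brc1ccc([C:7]#[CH:3])cc1>>COC(=O)C[N:4]1[CH2:9][CH:3]=[C:7](c2ccc(Br)cc2)[O:6]1`.

As drawn, from left to right, this step is a 1,3-dipolar cycloaddition of a nitrone to an alkyne.

Partner A is `[CH2:9]=[N+:4]([O-:6])CC(=O)OC`, which bears N4, O6 and C9, and partner B is `[CH:3]#[C:7]c1ccc(Br)cc1`, which bears C3 and C7. In partner A, N4 carries a formal positive charge and O6 a formal negative one, and the chain with the ester group hangs on N4. In partner B, C3 is the terminal carbon of the alkyne, and C7 bears the aryl ring with its bromine. Two bonds form, C9-C3 and O6-C7, and the product holds a ring of five atoms: N4, C9, C3, C7 and O6. C9-N4 is drawn double in partner A and single in the product, while C3-C7 is drawn triple in partner B and double in the product. The ester chain stays outside the ring.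

What should the two new bonds look like at the saddle point? The forecaster mistook the unsubstituted C9 for a good nucleophilic terminus, whereas the nucleophilic end of a nitrone is the oxygen. It reasoned that C3 was the more exposed and more electrophilic end of the triple bond. It also thought that the aryl group would hamper the approach of O6 to C7. It expected C9-C3 to be the shorter of the two forming bonds at the transition state. Both should still be long against their final single-bond lengths.

How high should the barrier be, and where should the saddle point lie? The forecaster reasoned that trading two pi bonds for two sigma bonds and a ring would release a great deal of energy. It judged that the unsubstituted nitrone would be a reactive dipole. The forecaster inferred its figure for the barrier from these two points. It concluded that the release of energy and the long forming bonds would place the transition state on the early side of the path.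

Now the optimised structures, and the shape of the path. The path has a single stage. The saddle point has C9-C3 measuring 2.16 Å at the transition state, and the forecast of 2.20 Å for C9-C3 proved 0.04 Å too long, which counts as a hit. On the oxygen side, the same structure shows O6-C7 measuring 2.27 Å. The forecast of 2.35 Å for O6-C7 proved 0.08 Å too long, which counts as a hit. The closed ring shows C9-C3 measuring 1.51 Å at the product end of the path and O6-C7 measuring 1.38 Å.

The charges are IAO charges and the bond orders are of Wiberg's kind, in the IAO basis, at B3LYP-D3(BJ)/def2-SVP. How far have the bonds come at the saddle point? The two new ones stand at a C9-C3 bond order of 0.35 at the transition state and an O6-C7 bond order of 0.24. The bonds of the partners stand at a C9-N4 bond order of 1.39, a C3-C7 bond order of 2.46 and an N4-O6 bond order of 1.25. In terms of progress, C9-C3 has made 34% of its change in bond order, and O6-C7 has made 24% of its change in bond order. The two forming bonds have made 29% of their change in bond order on average. The blind forecast that the transition state would be early holds: the saddle point is early.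

What does it cost to bend the partners into this structure? Unless the sentence names something else, read every energy as electronic energy with zero-point energy at ωB97M-V/def2-TZVP on geometries from B3LYP-D3(BJ)/def2-SVP in the gas phase and every barrier as measured from the complex of the two partners. The electronic distortion energy of partner B at B3LYP-D3(BJ)/def2-SVP in the gas phase, 10.0 kcal/mol, is smaller than that of partner A, 12.3 kcal/mol. The 12.3 kcal/mol of electronic energy to distort partner A, the 10.0 kcal/mol of electronic energy to distort partner B and the electronic interaction energy of -19.4 kcal/mol between them add up to the barrier of 2.9 kcal/mol in electronic energy above the separated molecules at B3LYP-D3(BJ)/def2-SVP in the gas phase.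

What passes between the partners? For the frontier orbitals, the gap from the HOMO of partner A to the LUMO of partner B at B3LYP-D3(BJ)/def2-SVP, 4.7 eV, is smaller than the gap from the HOMO of partner B to the LUMO of partner A at B3LYP-D3(BJ)/def2-SVP, 5.8 eV. At the saddle point, partner A has given up 0.03 e of charge at the transition state, and partner B has taken up 0.03 e of charge at the transition state.

What remains is the energy of the step itself. The two ends of the path are separated by a -46.3 kcal/mol reaction energy between the minima at the two ends of the path, in electronic energy with zero-point energy at ωB97M-V/def2-TZVP//B3LYP-D3(BJ)/def2-SVP in the gas phase. The climb out of the complex is a barrier that comes to 15.9 kcal/mol above the complex of the two partners, in electronic energy with zero-point energy at ωB97M-V/def2-TZVP//B3LYP-D3(BJ)/def2-SVP in the gas phase. The blind forecast of 15.0 kcal/mol for the barrier in electronic energy with zero-point energy above the complex of the two partners at ωB97M-V/def2-TZVP//B3LYP-D3(BJ)/def2-SVP in the gas phase proved 0.9 kcal/mol too low, which counts as a hit.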